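`C[SiH:8](C)[O:5]/[CH:2]=[CH:1]\[CH:9]=[N:3]\C1OCCO1`

Two bonds decide this case, and you can name them at once: N3-Si8 has to be made and O5-Si8 has to be broken in the step `C[SiH:8](C)[O:5]/[CH:2]=[CH:1]\[CH:9]=[N:3]\C1OCCO1>>C[SiH:8](C)[N:3](C1OCCO1)/[CH:9]=[CH:1]\[CH:2]=[O:5]`. The step drawn here, read from left to right, is a 1,5-shift of a silyl group from oxygen to nitrogen.

What do you have on the left? The reactant `C[SiH:8](C)[O:5]/[CH:2]=[CH:1]\[CH:9]=[N:3]\C1OCCO1` is one molecule whose backbone is an open chain, with a dimethylsilyl group on the oxygen O5 at one end and the imine nitrogen N3 at the other. What links those two atoms? Three carbons, C2, C1 and C9, with a double bond between C2 and C1 and another between C9 and N3. And on the right? The product `C[SiH:8](C)[N:3](/[CH:9]=[CH:1]\[CH:2]=[O:5])C1OCCO1` is again one molecule whose backbone is an open chain, now with the silyl group on N3 and an aldehyde at the far end, where C2 and O5 form the carbonyl.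

What sits at the silicon? Si8 carries two methyl groups and one hydrogen. What sits at the nitrogen? N3 carries a dioxolanyl group, attached through the ring carbon between the two ring oxygens. On the product side, N3 has three single bonds, and the new one goes to Si8.

What answers those two changes along the chain? C2-O5 rises to a double bond and C9-C1 rises to a double bond. N3-C9 drops to a single bond, and C1-C2 drops to a single bond.

The two reaction energies told here are taken between the reactant and the product, each at its lowest located minimum, as the product side's energy less the reactant side's; the level is B3LYP-D3(BJ)/def2-SVP in the gas phase, for geometries and harmonic frequencies too; throughout this class one molecule becomes another. For this step the calculation gives a reaction energy of -2.1 kcal/mol in electronic energy and of -1.6 kcal/mol with zero-point energy: its correction is +0.5 kcal/mol. Zero-point energy is what vibrations hold even at absolute zero; the number of molecules stays the same, so no free motion is traded for vibration: the correction comes from vibrations that have grown stiffer or softer. Taking every class together, over 14,077 computed steps in which one molecule becomes another, none larger than 26 non-hydrogen atoms, around a median of 0.0 kcal/mol, four in five of the corrections lie from -0.9 kcal/mol to +1.8 kcal/mol; for any such step of a class not counted here the electronic reaction energy stands as the estimate; margin 1.8 kcal/mol. For the 66 steps counted in this class alone the correction has a median of +0.7 kcal/mol and spans +0.3 kcal/mol to +1.0 kcal/mol in four cases of five; this step lies inside that range. For a further step of the class: add 0.7 kcal/mol to its electronic reaction energy to obtain the one with zero-point energy; margin 0.4 kcal/mol, as far as that range reaches from the median; such a margin covers the correction alone and says nothing of how accurate either reaction energy is. This step by the coarser rule: -2.1 kcal/mol unchanged, against -1.6 kcal/mol from the calculation, a gap of 0.5 kcal/mol, inside that rule's margin of 1.8 kcal/mol. With the class known, -2.1 kcal/mol plus 0.7 kcal/mol comes to -1.4 kcal/mol, which leaves 0.2 kcal/mol to the computed -1.6 kcal/mol, inside the class's margin of 0.4 kcal/mol; the nearer estimate is the class's.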